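On seeing `c1ccc(S[C:2]([CH:4]=[CH2:1])=[CH2:6])cc1.N#C[C:9]#[C:7]C#N>>N#C[C:9]1=[C:7](C#N)[CH2:6][C:2](Sc2ccccc2)=[CH:4][CH2:1]1`, the forecaster thought that the two ends of the four-carbon chain would add across the triple bond and close a six-membered ring. The step drawn here, read from left to right, is a Diels-Alder reaction with an alkyne as the dienophile. Partner A is `[CH2:1]=[CH:4][C:2](=[CH2:6])Sc1ccccc1`, which bears C1, C2, C4 and C6, and partner B is `N#C[C:9]#[C:7]C#N`, which bears C7 and C9. In the drawing, C1 is bound to C4, C4 to C2 and C2 to C6, and the phenylthio group stands on C2. In partner B, C7 and C9 are joined by the triple bond, and each carries a cyano group. The bonds C1-C9 and C6-C7 form. C4-C2 rises to a double bond, while C1-C4 and C2-C6 drop to a single bond. C9-C7 remains in the product as a double bond, and C1, C4, C2, C6, C7 and C9 make up its ring.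

The forecaster reasoned that the two cyano groups would make partner B strongly electron-poor and place its empty pi orbital low. It reasoned that the sulfur lone pair would push electron density into partner A and raise its filled pi orbital. The forecaster judged the two partners well matched. It thought that an alkyne should react somewhat less readily than the analogous alkene, and it thought that the two cyano groups would more than compensate. The forecaster reasoned that the sulfur on C2 should give C6 the largest coefficient in the filled orbital of partner A, and that C6 should be the more nucleophilic end. It expected C6-C7 to be the shorter, more developed bond at the transition state, and it expected C1-C9 to trail behind. The forecaster assumed a strongly exothermic step, and it concluded that the transition state should look more like the separated reactants than the product. It expected long forming bonds and an early transition state.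

The energies come first. Here the level is ωB97M-V/def2-TZVP//B3LYP-D3(BJ)/def2-SVP in the gas phase, energies are told in electronic energy and a barrier is measured from the separated molecules, save where something else is named. Over the whole step the calculation finds a reaction energy of -72.8 kcal/mol between the separate, relaxed molecules of the two sides, in electronic energy at ωB97M-V/def2-TZVP//B3LYP-D3(BJ)/def2-SVP in the gas phase. The cost of reaching the saddle point can be divided between the partners and their contact. The 13.6 kcal/mol of electronic energy to distort partner A, the 15.3 kcal/mol of electronic energy to distort partner B and the electronic interaction energy of -21.3 kcal/mol between them add up to the barrier of 7.6 kcal/mol in electronic energy above the separated molecules at B3LYP-D3(BJ)/def2-SVP in the gas phase. How high is the climb? The same saddle point carries a barrier of 13.5 kcal/mol above the separated molecules, in electronic energy at ωB97M-V/def2-TZVP//B3LYP-D3(BJ)/def2-SVP in the gas phase. The blind forecast of 12.0 kcal/mol for the barrier in electronic energy above the separated molecules at ωB97M-V/def2-TZVP//B3LYP-D3(BJ)/def2-SVP in the gas phase proved 1.5 kcal/mol too low, which counts as a hit.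

What do the two new bonds look like at the saddle point? The optimised structure has C1-C9 measuring 2.54 Å at the transition state; the forecast of 2.42 Å for C1-C9 proved 0.12 Å too short, which counts as a hit. At the other end of the chain stands C6-C7 measuring 2.14 Å. The forecast of 2.20 Å for C6-C7 proved 0.06 Å too long, which counts as a hit. The finished ring has C1-C9 measuring 1.51 Å at the product end of the path and C6-C7 measuring 1.51 Å.

How far have the bonds come? Bond orders are Wiberg bond orders in the IAO basis and charges are IAO charges, at B3LYP-D3(BJ)/def2-SVP. The computed structure carries a bond order of 0.18 for C1-C9 at the transition state and a bond order of 0.36 for C6-C7. Within partner A the saddle point has a bond order of 1.25 for C4-C2, a bond order of 1.68 for C1-C4 and a bond order of 1.45 for C2-C6, and partner B has a bond order of 2.20 for C9-C7. Between the partners, partner A has given up 0.28 e of charge at the transition state, and partner B has taken up 0.28 e of charge at the transition state. In terms of progress, C1-C9 has covered 18% of the way to its product bond order at the transition state, and C6-C7 has covered 36% of the way to its product bond order. The two forming bonds have made 27% of their change in bond order on average; the blind forecast that the transition state would be early holds: this is an early transition state.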